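`COC[C:1](=[O:4])[Si:3](C)(C)C`

Notes to self, starting at the reacting atoms. C1 is a carbonyl carbon with three neighbours: O4 through a double bond, Si3 through a single bond, and a methylene carbon. That methylene carbon carries a methoxy group, so the group next to the carbonyl is a methoxymethyl group, and the methoxy oxygen stands two bonds away from C1. Si3 carries three methyl groups besides C1, which reads as a trimethylsilyl group on the carbonyl carbon. O4 is bonded to C1 alone. C1 bears no hydrogen. No formal charge is drawn on any atom, and neither structure has a ring.

The step in labelled form: `COC[C:1](=[O:4])[Si:3](C)(C)C>>COC[C:1][O:4][Si:3](C)(C)C`.

The step drawn here, read from left to right, is a 1,2-shift of silicon from carbon to oxygen in an acylsilane.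

Now across the arrow, atom by atom. Si3-O4 forms. Si3-C1 breaks. C1-O4 drops to a single bond. That makes one new bond and one lost bond, with C1-O4 counted in neither.

On the right, C1 has two neighbours, O4 and the methylene carbon, each through a single bond, and the drawing gives it no hydrogen and no third group. O4 stands between C1 and Si3 with a single bond to each. Si3 still has its three methyl groups, and O4 has taken the place that C1 held on it, so silicon has four bonds on both sides.

The bond from C1 to the methylene carbon is drawn single on both sides, and the methoxymethyl group comes through unchanged as drawn, down to the methyl on its oxygen. There is one molecule on the left and one on the right, with the same atoms in each and no partner; what differs is the connections among C1, O4 and Si3. The trimethylsilyl group is what moves, as one unit, from C1 to O4. The three bonds to watch along the path are Si3-O4, Si3-C1 and C1-O4.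

Energies are electronic, at B3LYP-D3(BJ)/def2-SVP in the gas phase, counted from the minimum at the reactant end of the path; how far a bond has come means the share made of its change in Wiberg bond order between the path's two ends. 38.9 kcal/mol up to the saddle point, +30.7 kcal/mol from end to end of the path. The saddle point has Si3-O4 at 1.89 Å (bond order 0.39) and Si3-C1 at 2.04 Å (bond order 0.48). At the saddle point the two forming and breaking bonds have come 50% of their way on the mean; its class, 50 steps computed alike, has a median of 56%, with eight of ten from 50% to 62%: this step lies at the lower edge of that span, within a point of its end. Cut in two at their median reaction energy, +32.5 kcal/mol, these steps part so: the less uphill half has its saddle points at a median of 51%, the other half at 58%: in this class the bonds have come less far at the saddle points of the less uphill steps; this step is of the less uphill half. Beside two other classes computed alike, from the most downhill on, each with its median reaction energy and the median of how far the bonds have come at its saddle points: a loss of carbon dioxide from a dioxazolone to an isocyanate (the Lossen type), 239 steps: -46.1 kcal/mol, 45%; a 1,3-dipolar cycloaddition of an azimine to an alkene, 202 steps: -29.3 kcal/mol, 39%; this step's class, 50 steps: +32.5 kcal/mol, 56%. On a next step of this step's class allow for 6 points to either side of the class's median: eight of ten or more of its steps lie within that; less far the less uphill that next step is. With the geometries unchanged, a better level, ωB97M-V/def2-TZVP, gives this step a barrier of 31.2 kcal/mol and a reaction energy of +23.7 kcal/mol. At ωB97M-V/def2-TZVP the median reaction energy for this step's class would be about +26 kcal/mol in place of +32.5 kcal/mol.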